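Bonds to make and break in `C[Se@@:6](=[O:8])[CH2:7]/[CH:2]=[CH:1]/C1CCC1>>C[Se:6][O:8][C@@H:1](C1CCC1)[CH:2]=[CH2:7]`: C1-O8 forms and C7-Se6 breaks. The starting molecule is a selenoxide with a stereocentre at selenium: Se6 carries a methyl group, O8, drawn double to it, and C7, a methylene carbon. From C7 the chain runs to C2, and a trans double bond joins C2 to C1. C1 bears one hydrogen and a cyclobutyl group, a ring of four carbons attached through one of them. Note for later: that ring sits directly on the carbon that takes up the oxygen. C2, the middle carbon of the chain, bears one hydrogen and no substituent. At the transition state the reacting atoms C1, C2, C7, Se6 and O8 form a ring of five atoms. The double bond shifts along the chain: C1-C2 drops to a single bond and C2-C7 rises to a double bond. Se6-O8 drops to a single bond as well. New in the product: O8 links Se6 to C1, C1 is a stereocentre carrying a vinyl group made of C2 and C7, and Se6 holds just its methyl group and O8. 33 reactions that we have computed ourselves make up a card (the numbers of one class's reactions, counted together) of this reaction's class: each is, as drawn, a [2,3]-sigmatropic rearrangement of an allylic sulfoxide or selenoxide (the Mislow-Evans type); without exception they start from allyl methyl selenoxide, or an allyl methyl selenoxide with a group on the middle carbon or an (E) group on the far end carbon of the allyl part. The setting: electronic energy, ωB97M-V/def2-TZVP//B3LYP-D3(BJ)/def2-SVP, the gas phase; a barrier is measured from the minimum at the reactant end of the path. 16.5 kcal/mol is the card's median barrier, and 14.9 kcal/mol to 19.0 kcal/mol holds eight of ten of its barriers. With each member left out in turn, the median of the others misses its barrier by 1.3 kcal/mol on the mean and comes within two kcal/mol for 82% of them. Estimated from the other members alone, this reaction's barrier is 16.6 kcal/mol. The calculation on this reaction itself puts the barrier at 15.1 kcal/mol. That lies inside the span of the card's middle eight tenths. At 1.5 kcal/mol too high, the estimate's miss is about as large as the card's mean error of 1.3 kcal/mol. At the saddle point, for C1-O8 eight of ten of the card's reactions have 2.06 Å to 2.15 Å, the card estimates 2.12 Å, and the calculation gives 2.14 Å; for C7-Se6 eight of ten of the card's reactions have 2.42 Å to 2.60 Å, the card estimates 2.50 Å, and the calculation gives 2.52 Å.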